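The forecaster's first thought went to the two end atoms of the three-atom chain and to the double bond of the other molecule in `[CH:9]#[N+:6][S-:5].CC(=O)O[CH:1]=[C:7](C)C>>CC(=O)O[C@H:1]1[S:5][N:6]=[CH:9][C:7]1(C)C`. As drawn, from left to right, this step is a 1,3-dipolar cycloaddition of a nitrile sulfide to an alkene. Partner A is `[CH:9]#[N+:6][S-:5]`, which bears S5, N6 and C9, and partner B is `CC(=O)O[CH:1]=[C:7](C)C`, which bears C1 and C7. Two bonds form, C9-C7 and S5-C1, and none breaks. C1 carries the acetoxy group and C7 carries two methyl groups. The drawn product is a five-membered ring.

The forecaster reasoned that the oxygen lone pair on C1 would push electron density onto the remote carbon C7. It reasoned that C7 would then be the nucleophilic end and that C1 would be the less nucleophilic one. The forecaster thought that partner A would carry its largest empty-orbital coefficient on C9 and would be softer at S5. The forecaster concluded that the main interaction would join C9 to C7. The forecaster expected a fairly short C9-C7 distance at the transition state. S5-C1 should remain long there, since a sulfur-carbon bond should be intrinsically longer. The forecaster argued that the two methyl groups on C7 would push the barrier up, since the stronger bond should form at that very carbon. The forecaster reasoned that turning two pi bonds into two sigma bonds and closing a stable ring would make the step strongly exothermic. It concluded that the transition state should lie early, with both forming bonds still long beside their product values.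

In the calculation, the path runs in one stage. The saddle point carries a single imaginary frequency of 355i cm-1. In that mode C9-C7 makes up 87% of the stretching of the two forming bonds in the imaginary mode, and S5-C1 makes up 13% of the stretching of the two forming bonds in the imaginary mode. The optimised structure of the saddle point has a C9-C7 distance of 2.19 Å at the transition state. The forecast of 2.20 Å for C9-C7 came out 0.01 Å too long, which counts as a hit. The sulfur end of the same structure has an S5-C1 distance of 2.91 Å. The forecast of 2.60 Å for S5-C1 came out 0.31 Å too short. At the close of the path the ring has a C9-C7 distance of 1.52 Å at the product end of the path and an S5-C1 distance of 1.85 Å.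

Distances are one measure of how a bond stands, and bond orders are another. By bond order is meant the Wiberg bond order in the IAO basis, by charge the IAO charge, at B3LYP-D3(BJ)/def2-SVP. The calculation assigns the saddle point C9-C7 with a bond order of 0.30 at the transition state and S5-C1 with a bond order of 0.22. As drawn, C7-C1 drops to a single bond, and the triple bond C9-N6 becomes a double bond. At the saddle point these two bonds appear as C9-N6 with a bond order of 2.23 and C7-C1 with a bond order of 1.53. Measured against the whole path, C9-C7 has made 30% of its change in bond order, and S5-C1 has made 22% of its change in bond order. The two forming bonds have made 26% of their change in bond order on average. On the location of the saddle point along the path, the blind forecast that the transition state would be early holds: the saddle point is early.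

Among the frontier orbitals, the gap from the HOMO of partner A to the LUMO of partner B at B3LYP-D3(BJ)/def2-SVP, 6.0 eV, is larger than the gap from the HOMO of partner B to the LUMO of partner A at B3LYP-D3(BJ)/def2-SVP, 5.7 eV. In the charge balance between the two molecules, partner B has given up 0.07 e of charge at the transition state, and partner A has taken up 0.07 e of charge at the transition state.

The energies remain. What follows is electronic energy at B3LYP-D3(BJ)/def2-TZVP on geometries from B3LYP-D3(BJ)/def2-SVP in the gas phase wherever nothing else is named, with each barrier counted from the complex of the two partners. The cost of reshaping the two molecules enters the balance here: the electronic distortion energy of partner A at B3LYP-D3(BJ)/def2-SVP in the gas phase, 14.4 kcal/mol, is larger than that of partner B, 7.1 kcal/mol. The 14.4 kcal/mol of electronic energy to distort partner A, the 7.1 kcal/mol of electronic energy to distort partner B and the electronic interaction energy of -15.5 kcal/mol between them add up to the barrier of 6.0 kcal/mol in electronic energy above the separated molecules at B3LYP-D3(BJ)/def2-SVP in the gas phase. Across the whole step the calculation has a -37.3 kcal/mol reaction energy in electronic energy between the minima at the two ends of the path at B3LYP-D3(BJ)/def2-TZVP//B3LYP-D3(BJ)/def2-SVP in the gas phase. For the climb from the complex, the computed height is a 12.9 kcal/mol barrier in electronic energy above the complex of the two partners at B3LYP-D3(BJ)/def2-TZVP//B3LYP-D3(BJ)/def2-SVP in the gas phase. The blind forecast of 13.0 kcal/mol for the barrier in electronic energy above the complex of the two partners at B3LYP-D3(BJ)/def2-TZVP//B3LYP-D3(BJ)/def2-SVP in the gas phase came out 0.1 kcal/mol too high, which counts as a hit. On the same geometries the more reliable ωB97M-V/def2-TZVP gives this step a barrier of 15.7 kcal/mol above the complex of the two partners and a reaction energy of -48.3 kcal/mol.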